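`C[C@@H](C(=O)C(F)(F)F)[c:2]1[n:8][s:5][c:7](=O)[o:6]1`

Let us start with what sits on the ring as drawn. We have a five-membered ring of C2, N8, S5, C7 and O6. C2 carries the one carbon substituent, a tertiary carbon bearing a hydrogen, a methyl group and a trifluoroacetyl group. C7 stands between S5 and O6 and carries a carbonyl oxygen outside the ring. C2 has O6 and N8 as its ring neighbours, and N8 is joined to S5. Nothing sits on N8, S5 or O6. Here is the step on the board: `C[C@@H](C(=O)C(F)(F)F)[c:2]1[n:8][s:5][c:7](=O)[o:6]1>>C[C@@H](C(=O)C(F)(F)F)[C:2]#[N+:8][S-:5].O=[C:7]=[O:6]`. The step drawn here, read from left to right, is a loss of carbon dioxide from a 1,3,4-oxathiazol-2-one to a nitrile sulfide.

Now we read the bonds off the two sides. Two ring bonds break, C2-O6 and S5-C7. On the right-hand side C2 and N8 are drawn with a triple bond, N8 carries a formal plus charge and S5 a formal minus charge. C7 and O6 are drawn with a double bond in carbon dioxide, beside the other double bond to the former carbonyl oxygen. The side chain on C2 comes through as drawn.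

What should happen, judging from the drawings alone? We have a blind forecast to work from. The forecaster reasoned that loss of so stable a small molecule should need heating but no forcing conditions. The forecaster guessed a barrier from that thought. The forecaster reasoned that C2-O6 would lengthen first. Stretching that bond should let C2 and N8 tighten toward the triple bond, with positive character spread onto N8 and S5. O6 would then become a carboxylate-like oxygen on C7. The forecaster judged that polarisation better stabilised than the alternative, where early cleavage of S5-C7 would leave an acylium-type C7. The sulfur-carbon bond should then give way. The forecaster reasoned that both breakings would be coupled through the same ring pi electrons, so it pictured a single passage. That passage should have one transition state in a central position, roughly midway between the two ends.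

Let us now walk the path. What follows is electronic energy at B3LYP-D3(BJ)/def2-SVP in the gas phase wherever nothing else is named, with each barrier counted from the minimum at the reactant end of the path. By bond order is meant the Wiberg bond order in the IAO basis, by charge the IAO charge.

The two bonds to watch are C2-O6 and S5-C7, and we take their lengths and bond orders on the way up the climb. At 24% of the stretch of the path in which the bonds change the electronic energy at B3LYP-D3(BJ)/def2-SVP in the gas phase is 22.4 kcal/mol above the minimum at the reactant end of the path, with C2-O6 at 1.70 Å (bond order 0.68), S5-C7 at 2.02 Å (0.78).

Where does the transition state lie? The transition state comes at 50% of the stretch of the path in which the bonds change. There we look at the same two bonds again: at 50% of the stretch of the path in which the bonds change the electronic energy at B3LYP-D3(BJ)/def2-SVP in the gas phase is 34.6 kcal/mol above the minimum at the reactant end of the path, with C2-O6 at 2.03 Å (bond order 0.26), S5-C7 at 2.23 Å (0.50). At the transition state, C2-O6 is further along than S5-C7. The blind forecast that the transition state would be central does not hold: judged by how far the bond changes have come, the transition state is late.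

Next comes the height of that saddle point. The computed profile has a barrier of 34.6 kcal/mol in electronic energy above the minimum at the reactant end of the path at B3LYP-D3(BJ)/def2-SVP in the gas phase. Right beside it the calculation places a barrier of 42.0 kcal/mol in electronic energy above the minimum at the reactant end of the path at ωB97M-V/def2-TZVP//B3LYP-D3(BJ)/def2-SVP in the gas phase. On this height, the blind forecast of 31.0 kcal/mol for the barrier in electronic energy above the minimum at the reactant end of the path at B3LYP-D3(BJ)/def2-SVP in the gas phase lies 3.6 kcal/mol under the calculated value.

Do C2-O6 and S5-C7 change together or one after the other? C2-O6 is half changed at 33% of the stretch of the path in which the bonds change. S5-C7 is half changed at 49% of that stretch. The blind forecast that C2-O6 would change before S5-C7 along the path holds: along the path S5-C7 lags behind C2-O6.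

Now the shape of the profile. The forecast that the path would run in one stage holds: the path has a single stage.

Past the saddle point we look at the two bonds once more, at the far edge of the stretch. At 99% of the stretch of the path in which the bonds change the electronic energy at B3LYP-D3(BJ)/def2-SVP in the gas phase is 19.8 kcal/mol above the minimum at the reactant end of the path, with C2-O6 at 2.51 Å (bond order 0.01), S5-C7 at 2.69 Å (0.11). The point at 99% of that stretch is not the path's end: its energy stands 9.2 kcal/mol above the minimum at the product end of the path. The calculation gives a reaction energy of 10.6 kcal/mol in electronic energy between the minima at the two ends of the path at B3LYP-D3(BJ)/def2-SVP in the gas phase. B3LYP-D3(BJ)/def2-SVP puts this step's reaction energy too low: on the same geometries ωB97M-V/def2-TZVP gives +19.6 kcal/mol.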